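Start with what is drawn, and trust nothing else yet. `[CH2:7]1[CH2:3][C@H:4]([CH:8]2CC2)[O:5]1` is a four-membered ring of one oxygen and three carbons. One ring carbon, C4, carries a cyclopropyl group and the hydrogen H4. Its ring neighbours are O5 and C3, and C7 lies between C3 and O5. The cyclopropyl carbon bonded to C4 is C8, and H7 sits on C7. What has to be known first is which bonds each path touches.

Path 1 ends at `[CH-:7]=[O+:5][C@H]([CH3:3])C1CC1`. On this path C3-C7 breaks and C7-H7 breaks, C3-H7 forms, and C7-O5 rises to a double bond. The four-membered ring is opened. Path 2 ends at `[C-:4]1=[O+:5]CC1` and `C1C[CH2:8]1`. Here C8-C4 breaks and C4-H4 breaks, C8-H4 forms, and C4-O5 rises to a double bond. The four-membered ring stays closed, and the cyclopropyl group leaves with H4. Path 3 ends at `[O:5]=[CH:4]C1CC1` and `[CH2:7]=[CH2:3]`. Two ring bonds, C4-C3 and C7-O5, break, while C3-C7 and C4-O5 each rise to a double bond.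

What could be said of the three from the structures alone? The forecaster reasoned that path 3 would release the ring and give two ordinary closed-shell molecules. It expected by far the lowest barrier there. The forecaster thought that the oxonium ylide of path 1 would be an inherently high-energy product. It reasoned that opening the ring and the alkyl substitution on the oxygen-bearing carbon would still keep path 1 below path 2. The forecaster reasoned that path 2 would gain nothing from the ring, which would stay intact. The forecaster judged that the ylide carbon would be even less comfortable inside that ring and that path 2 should have the highest barrier.

Energies are given in electronic energy at ωB97M-V/def2-TZVP//B3LYP-D3(BJ)/def2-SVP in the gas phase, unless something else is named, and a barrier is counted from the minimum at the reactant end of the path. The blind forecast that the barriers would rise in the order path 3, path 1 and path 2 holds: in rising order of the barrier in electronic energy above the minimum at the reactant end of the path at ωB97M-V/def2-TZVP//B3LYP-D3(BJ)/def2-SVP in the gas phase: path 3, 63.6 kcal/mol; path 1, 86.4 kcal/mol; path 2, 90.6 kcal/mol.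

Three barriers say nothing yet about what the bonds are doing at the top of each path, and a sceptic wants that next. By bond order is meant the Wiberg bond order in the IAO basis, by charge the IAO charge, at B3LYP-D3(BJ)/def2-SVP. On path 3, do the two breaking ring bonds part company? C4-C3 has covered 57% of the way to its product bond order at the transition state of path 3, and C7-O5 has covered 61% of the way to its product bond order. C7-O5 and C4-C3 are about equally far along at the transition state of path 3. As for its place along the path, the transition state of path 3 is central.

Path 1 moves a hydrogen while a ring bond breaks, and both events need checking. C3-H7 has covered 45% of the way to its product bond order at the transition state of path 1, C7-H7 has covered 48% of the way to its product bond order, and C3-C7 has covered 45% of the way to its product bond order. The transition state of path 1 is central.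

Path 2 has the same kind of bond list, on other atoms. How far has each bond come there? C8-C4 has covered 47% of the way to its product bond order at the transition state of path 2, C8-H4 has covered 29% of the way to its product bond order, and C4-H4 has covered 30% of the way to its product bond order. At the transition state of path 2, C8-C4 is further along than C8-H4, and C8-C4 is further along than C4-H4 at the transition state of path 2. The transition state of path 2 is early.

C4 is bonded to O5 on both path 2 and path 3, and that bond gains order on each. What charge does this atom carry at the two saddle points? Path 3 shows a charge of 0.26 e on C4 at the transition state of path 3, and path 2 shows a charge of -0.01 e on C4 at the transition state of path 2.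

A further question concerns the far ends of the paths, the products themselves. In rising order of the reaction energy in electronic energy between the minima at the two ends of the path at ωB97M-V/def2-TZVP//B3LYP-D3(BJ)/def2-SVP in the gas phase: path 3, 4.5 kcal/mol; path 1, 46.4 kcal/mol; path 2, 62.8 kcal/mol.

That leaves the gaps between the barriers, stated exactly. The barrier in electronic energy above the minimum at the reactant end of the path at ωB97M-V/def2-TZVP//B3LYP-D3(BJ)/def2-SVP in the gas phase of path 3 lies 27.0 kcal/mol below that of path 2. Path 3 is favoured over path 1, of the paths computed, and the barrier in electronic energy above the minimum at the reactant end of the path at ωB97M-V/def2-TZVP//B3LYP-D3(BJ)/def2-SVP in the gas phase of path 3 lies 22.8 kcal/mol below that of path 1.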